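Which bonds have to be made in `[Cl:9][C:8][Cl:7].Fc1ccccc1[C:6]#[C:4]c1ccccc1>>Fc1ccccc1[C:6]1=[C:4](c2ccccc2)[C@:8]1([Cl:9])[Cl:7]`, and what sits at the atoms that carry them?

The bonds to make are C8-C6 and C8-C4, both new on the product side, and C6-C4 is a triple bond on the left of the arrow and a double bond on the right.

As drawn, from left to right, this step is an addition of a singlet carbene to an alkyne (a cyclopropene forms).

Let us take the molecules one at a time. On the left stands `[Cl:9][C:8][Cl:7]`, dichlorocarbene, whose carbon C8 is bonded to the two chlorine atoms Cl7 and Cl9 and to nothing else. Beside it stands `Fc1ccccc1[C:6]#[C:4]c1ccccc1`, an alkyne with an aromatic ring on each end of its triple bond. C6 carries a benzene ring with a fluorine atom on the ring carbon next to the point of attachment, and C4 carries a plain phenyl ring.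

On the right stands one product, `Fc1ccccc1[C:6]1=[C:4](c2ccccc2)[C:8]1([Cl:9])[Cl:7]`. Its three-membered ring is made up of C8, C6 and C4, and none of these three atoms bears a hydrogen atom. Both chlorine atoms stand on C8, the saturated corner of the ring, while the fluorinated ring stands on C6 and the phenyl ring on C4, at the two ends of the ring's double bond. C6 and C4 each have two neighbours in the alkyne and three in the cyclopropene, and C8 has two neighbours in the carbene and four in the cyclopropene.

The two levels differ in how the energy is computed, not in the structures: the geometries are those of B3LYP-D3(BJ)/def2-SVP; reaction energies are differences between the separate, relaxed molecules of the two sides; the comparison is of electronic energies in the gas phase.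

At B3LYP-D3(BJ)/def2-SVP this step's reaction energy is -77.8 kcal/mol; at ωB97M-V/def2-TZVP it is -71.8 kcal/mol; the shift is +6.0 kcal/mol.

Over 239 counted steps of this class, the shift has its median at +6.1 kcal/mol; +5.0 kcal/mol to +7.3 kcal/mol holds eight of ten; this step, one of those counted, lies inside that span.

For a further step in this class, add 6.1 kcal/mol to the value at B3LYP-D3(BJ)/def2-SVP, and the result estimates that step's reaction energy at ωB97M-V/def2-TZVP, allowing 1.2 kcal/mol, that span's farthest reach from its median; the margin is on the shift between the two levels alone, not on how accurate either level is.

Applied to this step, the rule turns -77.8 kcal/mol into -71.7 kcal/mol (plus 6.1 kcal/mol), against -71.8 kcal/mol at ωB97M-V/def2-TZVP, 0.1 kcal/mol away, inside the margin.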